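Start at the reactant end of the path, with every bond still as drawn. The reactant is `C[CH2:9][C@H:1]1C[N-:2][O:4][C:8]1=[NH2+]`, a five-membered ring that holds a negatively charged nitrogen, N2, next to the ring oxygen O4. O4 is bonded to C8, and C8 carries an exocyclic nitrogen group drawn with the positive charge. The ring carbon C1 sits beside C8 and bears an ethyl group through its methylene carbon C9. One unlabelled methylene carbon of the ring joins C1 to N2.

The product is `C[CH2:9][N:2]1C[CH:1]=[C:8](N)[O:4]1`. The ring is still five-membered and still has the same ring atoms, but the ethyl group has moved. C9-C1 breaks and C9-N2 forms, so the ethyl group leaves carbon and ends up on nitrogen. In the drawing the formal charges are gone, the exocyclic nitrogen is a plain amino group, and C8-C1 rises to a double bond.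

That leaves several things open. How high is the climb for moving an alkyl group across the ring like this? Where on the path does the top lie? And where does C9 stand, relative to its old partner and its new one, at points along the way?

Two conventions are needed for what comes next. On the energies, barriers are counted from the minimum at the reactant end of the path; unless something else is named they are given in electronic energy, in the gas phase, at B3LYP-D3(BJ)/def2-SVP. On the bonding, the bond orders are of Wiberg's kind, in the IAO basis.

Now walk along the path and keep an eye on C9 and its two partners. In the opening part of the stretch the thing to look at is the distance from C9 to each of them: 24% into the stretch of the path in which the bonds change, the electronic energy at B3LYP-D3(BJ)/def2-SVP in the gas phase stands at 37.1 kcal/mol above the minimum at the reactant end of the path; C9-N2 is 2.55 Å long (bond order 0.17), C9-C1 is 2.08 Å long (0.66).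

The next thing to ask is where the top of the hill is. In the calculation, the transition state comes at 45% of the stretch of the path in which the bonds change. As for its character, judged by how far the bond changes have come, the transition state is central. The two bonds at C9 each have a midpoint of their own on the path: C9-C1 is half changed at 37% of the stretch of the path in which the bonds change, and C9-N2 is half changed at 53% of that stretch. On the overall shape, along the path the bonds change in one stage.

How high is the top? The path's own level returns a barrier of 44.0 kcal/mol in electronic energy above the minimum at the reactant end of the path at B3LYP-D3(BJ)/def2-SVP in the gas phase. A single-point energy on the same geometries yields a barrier of 49.6 kcal/mol in electronic energy above the minimum at the reactant end of the path at ωB97M-V/def2-TZVP//B3LYP-D3(BJ)/def2-SVP in the gas phase.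

Beyond the top, the place to look is again C9, now close to the product end, where the ethyl group has to settle on the ring nitrogen. There, 96% into the stretch of the path in which the bonds change, the electronic energy at B3LYP-D3(BJ)/def2-SVP in the gas phase stands at 2.1 kcal/mol above the minimum at the reactant end of the path; C9-N2 is 1.77 Å long (bond order 0.89), C9-C1 is 2.70 Å long (0.02).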